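In the step `Fc1ccc(-c2ccccc2[C:5]2=[CH:9][C:2](=[O:3])[C:10](=[O:8])[O:4]2)cc1>>Fc1ccc(-c2ccccc2[C:5]([CH:9]=[C:2]=[O:3])=[O:4])cc1.[C-:10]#[O+:8]`, which bonds have to change, and how high is the barrier?

Good question; let us take the bonds one at a time. O4-C10 and C10-C2 have to break, and no new bond has to be made between atoms that were apart. Both of these bonds end at C10, and that already tells you which atom departs.

Now look at the reactant, `[O:3]=[C:2]1[CH:9]=[C:5](c2ccccc2-c2ccc(F)cc2)[O:4][C:10]1=[O:8]`. It holds a five-membered ring of O4, C5, C9, C2 and C10. C2 carries the oxygen O3 and C10 carries the oxygen O8, so the ring has two neighbouring carbonyl groups. C5 and C9 share the ring's one carbon-carbon double bond, C9 carries the ring's one hydrogen, and C5 carries a benzene ring with a fluorophenyl group on the neighbouring position.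

Where does each ring atom end up? Cut the two bonds at C10, and that carbon leaves with O8 as `[C-:10]#[O+:8]`, carbon monoxide. Its one remaining partner is O8, and C10-O8 rises to a triple bond. O4 once had two ring neighbours and is now left with C5 alone, so O4-C5 rises to a double bond. C2 has lost C10 and still holds O3 and C9, so C2-C9 rises to a double bond. C9-C5 drops to a single bond, and C9 keeps its hydrogen.

The ring has opened, and the remaining atoms form `[O:3]=[C:2]=[CH:9][C:5](=[O:4])c1ccccc1-c1ccc(F)cc1`: a ketone at C5, joined through C9 to a ketene end at C2 and O3. One molecule has become two. The benzene ring and the fluorophenyl group keep all their bonds as drawn.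

Each number in a solvent rests on single points at the gas-phase geometries, in electronic energy at B3LYP-D3(BJ)/def2-SVP, and is set against the gas phase; the barrier is counted from the minimum at the reactant end of the path; up to 0.5 kcal/mol counts as about the same.

The calculation gives the step a barrier of 28.4 kcal/mol in the gas phase.

The conductor-like model raises the barrier by 3.1 kcal/mol in acetonitrile and raises it by 1.6 kcal/mol in toluene.

SMD raises the barrier by 4.1 kcal/mol in acetonitrile and raises it by 2.7 kcal/mol in toluene.

For toluene SMD leaves the barrier 1.1 kcal/mol above the conductor-like model's, the larger of the two gaps between the models.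

Charges are IAO charges.

As drawn, the labelled atoms are the ring atoms O4, C5, C9, C2 and C10 and the carbonyl oxygens O3 and O8, and at them O4-C10 and C10-C2 break while O4-C5, C10-O8, C2-C9 and C9-C5 change their drawn bond orders.

Signs aside, the labelled atoms bear about as much charge at the transition state as at the reactant end of the path.

Take 100 steps computed alike whose labelled atoms bear about as much charge, signs aside, at the transition state: acetonitrile in the conductor-like model lowers the barrier in 46 of them, leaves it about the same in 36 and raises it in 18; this step is among the 18 with the higher barrier; in SMD acetonitrile raises this step's barrier.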